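As drawn, `C[N:1]=[N+:2]=[N-:9]` carries a methyl group on N1, while N9 at the other end of the three-nitrogen chain bears no substituent. In `[CH2:8]=[C:3](C)[N+](=O)[O-]` the double bond joins C3, which holds a methyl group and a nitro group, to C8, an unsubstituted methylene end. The product `C[N:1]1[CH2:8][C@@:3](C)([N+](=O)[O-])[N:9]=[N:2]1` contains a five-membered ring. N1-C8 forms and N9-C3 forms, so the substituted nitrogen is joined to the methylene carbon and the bare nitrogen to the carbon that carries both groups. C8-C3 drops to a single bond, and so does N1-N2.

From the structures alone, the forecaster reasoned that the nitro group would draw electron density out of C8. It reasoned that the alkene's empty orbital would thereby come closer to the filled orbital of the azide, which should ease the approach compared with a plain alkene. Against this, the forecaster thought that closing a bond at the doubly substituted C3 would cost energy. The forecaster argued that the conjugation between the nitro group and the double bond would have to be given up. It also expected the linear azide to need bending before both ends could reach the alkene. For the reaction energy, the forecaster reasoned that the exchange of two pi bonds for two sigma bonds should release energy, and it thought that the lost conjugation would trim the release.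

A convention has to be fixed at this point: what follows is electronic energy at ωB97M-V/def2-TZVP on geometries from B3LYP-D3(BJ)/def2-SVP in the gas phase wherever nothing else is named, with each barrier counted from the separated molecules. For the five-atom ring of reacting atoms at the saddle point the calculation gives a barrier of 15.2 kcal/mol in electronic energy above the separated molecules at ωB97M-V/def2-TZVP//B3LYP-D3(BJ)/def2-SVP in the gas phase. On the height of the climb, the blind forecast of 18.0 kcal/mol for the barrier in electronic energy above the separated molecules at ωB97M-V/def2-TZVP//B3LYP-D3(BJ)/def2-SVP in the gas phase lies 2.8 kcal/mol over the calculated value. Across the whole step, the two sides are connected by a reaction energy in electronic energy between the separate, relaxed molecules of the two sides at ωB97M-V/def2-TZVP//B3LYP-D3(BJ)/def2-SVP in the gas phase that comes to -30.8 kcal/mol. The blind forecast of -26.0 kcal/mol for the reaction energy in electronic energy between the separate, relaxed molecules of the two sides at ωB97M-V/def2-TZVP//B3LYP-D3(BJ)/def2-SVP in the gas phase lies 4.8 kcal/mol over the calculated value.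

The same saddle point can be counted from another starting point. Once the two molecules have formed their complex, the optimised structures yield a barrier of 20.3 kcal/mol in electronic energy above the complex of the two partners at ωB97M-V/def2-TZVP//B3LYP-D3(BJ)/def2-SVP in the gas phase. At the level of the geometries themselves, counted from the complex of the two partners the barrier in electronic energy at B3LYP-D3(BJ)/def2-SVP in the gas phase is 7.1 kcal/mol higher than counted from the separated molecules. One caution: in a basis of this size each partner borrows the other's basis functions once the two are close, which lowers the complex and the transition state by a few kcal/mol against the separated molecules (basis-set superposition).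

The level of theory is the next variable. With the saddle point and the minima on both sides kept as optimised at B3LYP-D3(BJ)/def2-SVP, the barrier in electronic energy above the separated molecules in the gas phase comes to 10.1 kcal/mol at B3LYP-D3(BJ)/def2-SVP, 14.0 kcal/mol at B3LYP-D3(BJ)/def2-TZVP, 12.1 kcal/mol at M06-2X/6-31G(d) and 15.2 kcal/mol at ωB97M-V/def2-TZVP. Against the geometry's own level, going from B3LYP-D3(BJ)/def2-SVP to B3LYP-D3(BJ)/def2-TZVP//B3LYP-D3(BJ)/def2-SVP, in electronic energy in the gas phase, raises the barrier, counted from the separated molecules, by 4.0 kcal/mol. For the other functional, going from B3LYP-D3(BJ)/def2-SVP to M06-2X/6-31G(d)//B3LYP-D3(BJ)/def2-SVP, in electronic energy in the gas phase, raises the barrier, counted from the separated molecules, by 2.0 kcal/mol.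

The medium comes last. For the polar solvent, going from the gas phase to the SMD (solvation model based on density) continuum model of acetonitrile at B3LYP-D3(BJ)/def2-SVP, in electronic energy, moves the barrier, counted from the separated molecules, by 0.7 kcal/mol, which counts as about the same. For the aromatic solvent, going from the gas phase to the SMD (solvation model based on density) continuum model of toluene at B3LYP-D3(BJ)/def2-SVP, in electronic energy, moves the barrier, counted from the separated molecules, by 0.9 kcal/mol, which counts as about the same.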